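The groups on the reacting atoms can be read straight from the step as drawn, `CCC[C:3](=[O:9])[N-:2][N+:5]#[C:8]c1ccccc1>>CCC[c:3]1[o:9][c:8](-c2ccccc2)[n:5][n:2]1`.

As drawn, from left to right, this step is a ring closure of an N-acyl nitrile imine to a 1,3,4-oxadiazole.

A phenyl group sits on C8 and a propyl group on C3. The left side is a single open-chain molecule, `CCC[C:3](=[O:9])[N-:2][N+:5]#[C:8]c1ccccc1`, in which C3 is a carbonyl carbon, doubly bonded to O9, at one end of a chain of atoms that ends at C8. N2 carries the formal negative charge and N5 the formal positive charge. The right side is likewise a single molecule, `CCC[c:3]1[n:2][n:5][c:8](-c2ccccc2)[o:9]1`, neutral as drawn, with a five-membered ring made up of C3, O9, C8, N5 and N2. Both sides hold the same set of atoms. The one new bond is C8-O9, which joins the oxygen of the carbonyl group to the carbon that carries the phenyl group and closes the ring. No connection between two atoms is gone from the drawing; what differs beyond the new bond is the order of bonds already present. C3-O9 drops to a single bond. N2-C3 rises to a double bond. C8-N5, a triple bond on the left, is a double bond in the ring. Both formal charges are absent on the right side.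

Both reaction energies are taken between the reactant and the product, each at its lowest located minimum, the reactant side's energy being taken off the product side's; everything here is at B3LYP-D3(BJ)/def2-SVP in the gas phase, the geometries and harmonic frequencies too; in this class one molecule becomes another; free energies are for ideal gases at 298.15 K, each species at 1 atm.

This step has an electronic reaction energy of -32.4 kcal/mol; in free energy it stands at -28.5 kcal/mol: a correction of +3.9 kcal/mol.

Zero-point energy and thermal enthalpy give +1.0 kcal/mol of the correction, the entropy term +2.9 kcal/mol.

Over all 14,077 computed steps in which one molecule becomes another, whatever their class, none larger than 26 non-hydrogen atoms, 0.0 kcal/mol is the median correction, and from -1.7 kcal/mol to +2.8 kcal/mol lie four in five; so a step of no known class is estimated by its electronic reaction energy unchanged, with 2.8 kcal/mol as the margin.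

In this class by itself 134 steps are counted: a median correction of +3.7 kcal/mol, with four in five from +3.3 kcal/mol to +4.4 kcal/mol; this step lies inside that range.

The reaction energy in free energy of a further step of this class is estimated by its electronic reaction energy plus 3.7 kcal/mol, the margin being 0.7 kcal/mol, as far as that range reaches from the median; neither margin says how accurate a reaction energy is at this level: each measures the spread of the correction.

This step by the coarser rule: -32.4 kcal/mol unchanged, against -28.5 kcal/mol from the calculation, a gap of 3.9 kcal/mol, outside that rule's margin of 2.8 kcal/mol.

By the class's rule the estimate is -32.4 kcal/mol plus 3.7 kcal/mol, or -28.7 kcal/mol: a gap of 0.2 kcal/mol to the computed -28.5 kcal/mol, inside that rule's margin of 0.7 kcal/mol; here the class's rule comes nearer. This step's electronic reaction energy is better taken from ωB97M-V/def2-TZVP, which on the same geometries gives -41.6 kcal/mol.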